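What the forecaster had in hand was limited to the structures, the bonds that change, the level, the medium and the question asked. It could see no energy, no length and no bond order from the calculation. The reaction as drawn is `O=C(CSc1nc2c[c:7]([Cl:5])ccc2o1)N1CCCC1.Fc1cc[c:9]([O-:3])cc1>>O=C(CSc1nc2c[c:7]([O:3][c:9]3ccc(F)cc3)ccc2o1)N1CCCC1.[Cl-:5]`. This is an attack of an anionic nucleophile on an aromatic carbon that bears a halogen. Of the drawn bonds, C7-O3 forms and C7-Cl5 breaks. Chlorine sits on C7 in the substrate, and in the product O3 joins C7 to C9 of the fluorinated ring. A neural network potential, OrbMol v2, did the calculation.

The forecaster reasoned that C7 had no strongly withdrawing group ortho or para to it. It reasoned that the ring oxygen para to C7 would push electron density into the positions that would have to carry negative charge, while the ring nitrogen meta to C7 would help only inductively. The forecaster judged the ring to be only a little better than a plain chlorobenzene. The phenoxide was thought to be a delocalised and fairly soft nucleophile, and the forecaster assumed that its need to give up charge would tame it further. The forecaster expected the anion to sit bound against the methylene and aromatic hydrogens of the substrate, and that binding would have to be partly given up to reach the carbon. From these points the forecaster inferred its figure for the barrier. The forecaster expected C7-Cl5 to be stretched beyond its normal length because chloride would be a good leaving group and departure should accompany attack. The forecaster expected C7-O3 to lie beyond its final length and to be clearly bonded, since the poorly activated ring should demand close approach before charge could flow to chloride.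

Gas-phase electronic energy is meant, and barriers count from the complex of the two partners, save where noted. For this step the calculation yields a barrier that comes to 29.2 kcal/mol. Only one starting conformer was followed. The blind forecast of 30.0 kcal/mol for the barrier came out 0.8 kcal/mol too high, which counts as a hit. The overall balance is a reaction energy that comes to -13.6 kcal/mol between the minima at the two ends of the path. A class correction from DFT has the saddle point lowered by three tenths of a kcal/mol.

The saddle point itself remains to be described. Bond orders (Wiberg) and charges are from GFN2-xTB. The optimised structure carries a bond order of 0.62 for C7-O3 at the transition state, a bond order of 0.80 for C7-Cl5 and a bond order of 1.14 for C9-O3. For the carbon-chlorine bond, the computed geometries place C7-Cl5 at 1.75 Å at the reactant end of the path and C7-Cl5 at 1.87 Å at the transition state. The forecast of 2.12 Å for C7-Cl5 came out 0.25 Å too long. The carbon-oxygen bond shows C7-O3 at 1.38 Å at the product end of the path and C7-O3 at 1.66 Å at the transition state. The forecast of 1.82 Å for C7-O3 came out 0.16 Å too long. The potential mimics ωB97M-V/def2-TZVPD.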